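Question: how does `[N-:5]=[N+:3]=[O:9]` add across the alkene of `CC(=O)OC[CH:2]=[C:7](C)C`, how long are the two new bonds at the saddle point, and how high is the barrier?

The forecaster thought at once of a reluctant dipole meeting a trisubstituted alkene in a single ring-closing event. To keep the names straight, partner A is `[N-:5]=[N+:3]=[O:9]`, which bears N3, N5 and O9, and partner B is `CC(=O)OC[CH:2]=[C:7](C)C`, which bears C2 and C7. As drawn, O9-C2 forms and N5-C7 forms, and the product `CC(=O)OC[C@@H:2]1[O:9][N:3]=[N:5][C:7]1(C)C` holds a five-membered ring. C7 carries two methyl groups, and C2 carries one hydrogen and the acetoxymethyl group.

The forecaster reasoned that the two alkene carbons differ in what they could bear. It reasoned that positive charge would sit comfortably on the carbon with the two methyl groups. The forecaster pictured the oxygen end of the dipole engaging the other carbon ahead of the nitrogen end, and it expected the nitrogen to close onto the dimethyl carbon afterwards. The carbon-oxygen contact should therefore be the shorter of the two at the saddle point, and the carbon-nitrogen contact was expected to remain clearly longer. On the barrier, the forecaster argued that the cumulated bonding of the dipole would have to be disrupted and that the orbital gap to the alkene would be wide. It thought the alkyl groups on the alkene would help only somewhat. The forecaster concluded that the saddle point would lie near the middle of the path, and it reasoned so because one bond would be advanced while the other would still be long.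

Now the calculation, geometry first. In the optimised saddle point the reacting atoms form a ring of five atoms, with O9-C2 measuring 2.09 Å at the transition state. For this contact, the forecast of 2.10 Å for O9-C2 came out 0.01 Å too long, which counts as a hit. The other new bond appears as N5-C7 measuring 2.02 Å. The forecast of 2.35 Å for N5-C7 came out 0.33 Å too long.

The next matter is how much bonding these distances carry. A word on definitions: by bond order is meant the Wiberg bond order in the IAO basis, by charge the IAO charge, at B3LYP-D3(BJ)/def2-SVP. On that scale O9-C2 has made 36% of its change in bond order at the transition state, and N5-C7 has made 45% of its change in bond order. The guess that O9-C2 would lead and be the shorter contact does not hold: N5-C7 is both further along and shorter. Over the pair, on average the two forming bonds stand at 40% of their change in bond order. As to where the saddle point lies along the path, the blind forecast that the transition state would be central holds: the transition state is central.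

What remains is the energy. Throughout, the level is ωB97M-V/def2-TZVP//B3LYP-D3(BJ)/def2-SVP in the gas phase and the energies are given in electronic energy, unless something else is named; a barrier is counted from the complex of the two partners. The ring closure ends with a reaction energy in electronic energy between the minima at the two ends of the path at ωB97M-V/def2-TZVP//B3LYP-D3(BJ)/def2-SVP in the gas phase that comes to -6.9 kcal/mol. The way there leads over a 35.4 kcal/mol barrier in electronic energy above the complex of the two partners at ωB97M-V/def2-TZVP//B3LYP-D3(BJ)/def2-SVP in the gas phase. On the height of that climb, the blind forecast of 27.0 kcal/mol for the barrier in electronic energy above the complex of the two partners at ωB97M-V/def2-TZVP//B3LYP-D3(BJ)/def2-SVP in the gas phase came out 8.4 kcal/mol too low.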